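What does the step `c1ccc(OC[C@:9]2([Cl:2])[N:7]=[N:4]2)cc1>>c1ccc(OC[C:9][Cl:2])cc1.[N:7]#[N:4]` do to its bonds, how high is its barrier, and what margin goes with a further reaction of its class? On C9 of the reactant `[Cl:2][C:9]1(COc2ccccc2)[N:7]=[N:4]1` sit the chlorine atom Cl2 and a methylene group, and the methylene group is joined through an oxygen atom to a phenyl ring. C9 is also bonded to N7 and to N4, N7 is double-bonded to N4, and these three atoms make up a three-membered ring. C9 has four neighbours and carries no hydrogen. Neither nitrogen atom carries a substituent beyond the ring, and the whole molecule is drawn without formal charge. The step drawn here, read from left to right, is a loss of dinitrogen from a diazirine to a carbene. The reacting atoms are C9, N7, N4 and Cl2. C9 is the one carbon atom among them, and the methylene group next to it carries two hydrogen atoms and the oxygen link. Two bonds break: C9-N7 and C9-N4. These are the two bonds that hold the nitrogen pair on carbon, and with them the three-membered ring is lost. The bond N7-N4, a double bond in the reactant, rises to a triple bond. No bond forms between atoms that were apart in the reactant. The oxygen atom, the phenyl ring and the methylene group are drawn the same on both sides of the arrow. The one molecule of the reactant gives two molecules of product. New in the carbene `[Cl:2][C:9]COc1ccccc1` is a C9 with two neighbours, Cl2 and the methylene carbon; new beside it is dinitrogen `[N:7]#[N:4]`, a molecule of N7 and N4 alone. Counted from the reactant at its lowest located minimum; in this class one molecule passes through the saddle point; all at B3LYP-D3(BJ)/def2-SVP, geometries and harmonic frequencies too, as an ideal gas at 298.15 K and 1 atm. A Gibbs free energy of activation adds to the electronic barrier the changes in zero-point energy, thermal enthalpy and, times minus the temperature, entropy. The barrier goes from 33.5 kcal/mol in electronic energy to 30.8 kcal/mol in free energy: by -2.7 kcal/mol. One molecule keeps its translation and nearly all its rotation: the entropy term alone comes to -0.6 kcal/mol. 53 reactions counted for the class: a median correction of -2.1 kcal/mol, four in five between -2.8 kcal/mol and -1.3 kcal/mol; here it lies inside that range. What to try on a further reaction of the class: take off 2.1 kcal/mol, allow a margin of 0.8 kcal/mol; at least four cases in five stayed inside that. What the median correction gives here, 31.4 kcal/mol, misses the computed 30.8 kcal/mol by 0.6 kcal/mol: inside the margin.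

How often such an estimate holds was counted on some computed cases of the class; for further cases it may hold less often.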